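The forecaster could see the structures, the bonds that change, the level and the medium, and it could see no number of the calculation. The reaction as drawn is `C[C:3](N)=[O:6].C[C:2]1([NH2:5])C[CH2:9]1>>[H]/[N:5]=[C:2](/C)C[CH2:9][C:3](C)(N)[OH:6]`. Partner A is `C[C:2]1([NH2:5])C[CH2:9]1`, which bears C2, N5, H5 and C9, and partner B is `C[C:3](N)=[O:6]`, which bears C3 and O6. In partner A, C2 and C9 belong to a three-membered carbon ring, and C2 also carries a methyl group and the amino nitrogen N5. In partner B, C3 carries a methyl group and an amino group and is double-bonded to O6. The product is an open chain: N5 is doubly bonded to C2, two methylene carbons link C2 to C3, and C3 carries the hydroxyl oxygen O6. The ring bond C2-C9 breaks and C9-C3 forms. The proton H5 changes partners: N5-H5 breaks and H5-O6 forms. C2-N5 rises to a double bond, and C3-O6 drops to a single bond. At the transition state the reacting atoms C2, C9, C3, O6, H5 and N5 form a ring of six atoms.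

The forecaster reasoned that the lone pair on N5 would push into C2 as the ring bond broke. It pictured C9 leaving with the bond electrons and behaving as a carbanionic nucleophile toward C3. It argued that C3 should resist attack because the amide nitrogen lone pair should already donate into the carbonyl. The forecaster judged that all six atoms would have to line up, and it reasoned that stretching a strong sigma bond while reorganising the amide would cost more than the opening of the ring could repay. It inferred a value for the barrier from these costs. The forecaster thought that C2-C9 should be stretched but still unsevered at the transition state, because the new bond to C3 would have to be substantially formed by then. It expected N5-H5 to be stretched too, with H5 on its way to O6. The forecaster concluded that the transition state should be central because bond breaking and bond making would both be advanced.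

Turning to the calculation, the path runs in one stage. Unless something else is named, an energy here is an electronic energy at B3LYP-D3(BJ)/def2-SVP in the gas phase, and a barrier is counted from the complex of the two partners. The saddle point lies at a barrier of 43.7 kcal/mol in electronic energy above the separated molecules at B3LYP-D3(BJ)/def2-SVP in the gas phase. The quantity at issue comes out as a barrier of 50.1 kcal/mol in electronic energy above the complex of the two partners at B3LYP-D3(BJ)/def2-SVP in the gas phase, and the blind forecast of 46.0 kcal/mol for the barrier in electronic energy above the complex of the two partners at B3LYP-D3(BJ)/def2-SVP in the gas phase was 4.1 kcal/mol too low. Keep basis-set superposition in mind: with a double-zeta basis, partners that sit close use each other's basis functions, so the complex and the saddle point both come out a few kcal/mol too low relative to the separated molecules. Partner A takes up 60.7 kcal/mol of electronic energy to distort partner A into its transition-state shape at B3LYP-D3(BJ)/def2-SVP in the gas phase. Partner B takes up 26.8 kcal/mol of electronic energy to distort partner B into its transition-state shape at B3LYP-D3(BJ)/def2-SVP in the gas phase. Set against these stands an electronic interaction energy of -43.8 kcal/mol between the two distorted partners at the transition state at B3LYP-D3(BJ)/def2-SVP in the gas phase. Among the frontier orbitals, the gap from the HOMO of partner A to the LUMO of partner B, 6.9 eV, is smaller than the gap from the HOMO of partner B to the LUMO of partner A, 8.1 eV.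

The geometry of the saddle point is the next question. For the ring bond, the path opens with a C2-C9 distance of 1.52 Å at the reactant end of the path and arrives at a C2-C9 distance of 2.15 Å at the transition state. The forecast of 2.15 Å for C2-C9 was exactly right, which counts as a hit. For the bond from N5 to the travelling proton, the path opens with an N5-H5 distance of 1.02 Å at the reactant end of the path and passes through an N5-H5 distance of 1.18 Å at the transition state. The forecast of 1.25 Å for N5-H5 was 0.07 Å too long, which counts as a hit. The two new bonds stand at a C9-C3 distance of 2.16 Å and an H5-O6 distance of 1.29 Å. The product end supplies the reference, with a C9-C3 distance of 1.54 Å at the product end of the path and an H5-O6 distance of 0.97 Å.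

How far each bond has come is a matter of electron count between the atoms, and by bond order is meant the Wiberg bond order in the IAO basis, by charge the IAO charge. The two bonds of changing multiplicity show C2-N5 with a bond order of 1.51 at the transition state and C3-O6 with a bond order of 1.30. On the nitrogen, the path opens with a charge of -0.55 e on N5 at the reactant end of the path and passes through a charge of -0.45 e on N5 at the transition state. On the oxygen, it opens with a charge of -0.50 e on O6 at the reactant end of the path and passes through a charge of -0.56 e on O6 at the transition state. Among the carbon-carbon bonds, C2-C9 has covered 73% of the way to its product bond order, and C9-C3 has covered 51% of the way to its product bond order. At the transition state, C2-C9 is further along than C9-C3. Around the proton, N5-H5 has covered 40% of the way to its product bond order at the transition state, and H5-O6 has covered 39% of the way to its product bond order. Over all four, the four forming and breaking bonds have made 51% of their change in bond order on average. As to the look of the saddle point, the blind forecast that the transition state would be central holds: this is a central transition state.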